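In `CC(=O)O[C:9]([CH:1]=[CH2:2])=[CH2:3]` an acetoxy group sits on C9, which is bonded to the methylene end C3 and to C1, and C1 carries the other methylene end, C2. In `COC(=O)C[CH:8]=[O:6]` the carbonyl carbon C8 bears a hydrogen and a methylene group that carries the ester group, and O6 is the carbonyl oxygen. The two partners combine as `CC(=O)O[C:9]([CH:1]=[CH2:2])=[CH2:3].COC(=O)C[CH:8]=[O:6]>>COC(=O)C[C@H:8]1[CH2:3][C:9](OC(C)=O)=[CH:1][CH2:2][O:6]1`. The step drawn here, read from left to right, is a hetero-Diels-Alder reaction of a diene with a heterodienophile. Two bonds form, C3-C8 and C2-O6, closing a six-membered ring in the product. C9-C1 rises to a double bond, while C3-C9 drops to a single bond, C1-C2 drops to a single bond and C8-O6 drops to a single bond.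

The forecaster reasoned that the acetoxy oxygen would push electron density toward C3 and that C8 would be the electrophilic end. The forecaster argued that the ester group one carbon from C8 would make the carbonyl more electrophilic than that of a plain alkyl aldehyde. Both effects should lower the barrier of this uncatalysed thermal step. The forecaster reasoned that exchanging two pi bonds for two sigma bonds would release energy. It reasoned that the gain would be smaller than for an all-carbon ring closure, since a strong carbonyl pi bond would be sacrificed.

Unless something else is named, an energy here is an electronic energy at ωB97M-V/def2-TZVP on geometries from B3LYP-D3(BJ)/def2-SVP in the gas phase and a barrier is counted from the separated molecules. In the calculation the exo transition state, whose reacting atoms form a ring of six atoms, carries a 21.1 kcal/mol barrier at ωB97M-V/def2-TZVP//B3LYP-D3(BJ)/def2-SVP in the gas phase, in electronic energy, above the separated molecules. The blind forecast of 27.0 kcal/mol for the barrier in electronic energy above the separated molecules at ωB97M-V/def2-TZVP//B3LYP-D3(BJ)/def2-SVP in the gas phase came out 5.9 kcal/mol too high.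

The first correction to the bare electronic energy is the zero-point term, which gives a 23.4 kcal/mol barrier at ωB97M-V/def2-TZVP//B3LYP-D3(BJ)/def2-SVP in the gas phase, in electronic energy with zero-point energy, above the separated molecules. The next kind of energy yields a 22.3 kcal/mol barrier at ωB97M-V/def2-TZVP//B3LYP-D3(BJ)/def2-SVP in the gas phase, in enthalpy, above the separated molecules. The free energy of activation is the free-energy difference between the transition state and the separated molecules in their chosen standard state, the quantity that enters a rate expression. Passing to that quantity gives a 38.0 kcal/mol barrier at ωB97M-V/def2-TZVP//B3LYP-D3(BJ)/def2-SVP in the gas phase, in free energy (harmonic, 1 atm), above the separated molecules. The Grimme treatment of the low modes gives a 38.4 kcal/mol barrier at ωB97M-V/def2-TZVP//B3LYP-D3(BJ)/def2-SVP in the gas phase, in free energy (low modes after Grimme, 1 atm), above the separated molecules. A molar standard state gives a 36.1 kcal/mol barrier at ωB97M-V/def2-TZVP//B3LYP-D3(BJ)/def2-SVP in the gas phase, in free energy (harmonic, 1 M), above the separated molecules, and the same state with the Grimme treatment gives a 36.5 kcal/mol barrier at ωB97M-V/def2-TZVP//B3LYP-D3(BJ)/def2-SVP in the gas phase, in free energy (low modes after Grimme, 1 M), above the separated molecules.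

The remaining question is the level of theory. Keeping the structures of the saddle point and of the minima on both sides as B3LYP-D3(BJ)/def2-SVP gave them, the barrier in electronic energy above the separated molecules in the gas phase is 14.8 kcal/mol at B3LYP-D3(BJ)/def2-SVP, 22.8 kcal/mol at B3LYP/6-31G(d), 14.1 kcal/mol at B3LYP-D3(BJ)/6-31G(d), 21.7 kcal/mol at M06-2X/def2-TZVP and 21.1 kcal/mol at ωB97M-V/def2-TZVP. Three comparisons start from the level that produced the geometries. In one of them, from B3LYP-D3(BJ)/def2-SVP to B3LYP/6-31G(d)//B3LYP-D3(BJ)/def2-SVP the barrier, counted from the separated molecules, rises by 8.0 kcal/mol; both barriers are in electronic energy in the gas phase. In a second, from B3LYP-D3(BJ)/def2-SVP to B3LYP-D3(BJ)/6-31G(d)//B3LYP-D3(BJ)/def2-SVP the barrier, counted from the separated molecules, moves by 0.7 kcal/mol: the two values count as about the same; both barriers are in electronic energy in the gas phase. In a third, from B3LYP-D3(BJ)/def2-SVP to M06-2X/def2-TZVP//B3LYP-D3(BJ)/def2-SVP the barrier, counted from the separated molecules, rises by 6.9 kcal/mol; both barriers are in electronic energy in the gas phase.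

The step ends in `COC(=O)C[C@H]1CC(OC(C)=O)=CCO1`. The path has a reaction energy of -23.5 kcal/mol at ωB97M-V/def2-TZVP//B3LYP-D3(BJ)/def2-SVP in the gas phase, in electronic energy, between the minima at the two ends of the path. The same path has a reaction energy of -21.2 kcal/mol at B3LYP-D3(BJ)/def2-SVP in the gas phase, in electronic energy, between the minima at the two ends of the path. The step has a reaction energy of -31.6 kcal/mol at ωB97M-V/def2-TZVP//B3LYP-D3(BJ)/def2-SVP in the gas phase, in electronic energy, between the separate, relaxed molecules of the two sides. The blind forecast of -17.0 kcal/mol for the reaction energy in electronic energy between the separate, relaxed molecules of the two sides at ωB97M-V/def2-TZVP//B3LYP-D3(BJ)/def2-SVP in the gas phase came out 14.6 kcal/mol too high.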